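`CO[C:3](C)=[C:2]=O.COC(OC)[CH:7]=[O:4]>>COC(OC)[C@@H:7]1[C@@:3](C)(OC)[C:2](=O)[O:4]1`

`CO[C:3](C)=[C:2]=O.FC(F)[CH:7]=[O:4]>>CO[C@@:3]1(C)[C:2](=O)[O:4][C@@H:7]1C(F)F`

The two reactions drawn here belong to one class: read from left to right, each is a [2+2] cycloaddition of a ketene with a carbonyl compound to a beta-lactone.

Same in both the dimethoxymethyl member and the difluoromethyl member: the ketene, whose C3 carries a methoxy group and a methyl group and is double-bonded to C2, while C2 has a double bond to its own oxygen. The other partner is an aldehyde in each case, with C7 double-bonded to O4 and one hydrogen on C7. The bond changes are shared. C3-C7 forms and C2-O4 forms, so two new bonds link the partners. C3-C2 drops to a single bond, C7-O4 drops to a single bond, and no bond breaks outright. The oxygen on C2 stays as a carbonyl oxygen, outside the new ring.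

Now the one change: the group on C7. In the dimethoxymethyl member it is a carbon holding one hydrogen and two methoxy groups; in the difluoromethyl member, a carbon holding one hydrogen and two fluorines. This group sits directly on a reacting atom, C7 being one end of the new C3-C7 bond. Each product is a four-membered ring, a beta-lactone. Ring order: O4, C2, C3, C7. C3 keeps its methyl and methoxy groups; C7 keeps its hydrogen and the varied group.

One set of geometries, from B3LYP-D3(BJ)/def2-SVP, serves both levels; every barrier below is an electronic energy in the gas phase; two barriers that lie 1.0 kcal/mol or less apart count as too close to call; both members' barriers are counted from the separated molecules. For the dimethoxymethyl member the barrier at B3LYP-D3(BJ)/def2-SVP is 10.2 kcal/mol, for the difluoromethyl member it is 8.7 kcal/mol, a gap of 1.5 kcal/mol with the difluoromethyl member as the lower. The dimethoxymethyl member comes to a barrier of 14.6 kcal/mol at ωB97M-V/def2-TZVP, the difluoromethyl member to one of 13.7 kcal/mol; the gap, 0.9 kcal/mol, is too close to call. Going from B3LYP-D3(BJ)/def2-SVP to ωB97M-V/def2-TZVP, the barrier of the dimethoxymethyl member moves by +4.4 kcal/mol, that of the difluoromethyl member by +5.0 kcal/mol; with its sign, as the difluoromethyl member's barrier less the dimethoxymethyl member's, the gap reads -1.5 kcal/mol and then -0.9 kcal/mol: a move of 0.6 kcal/mol. Among 461 counted pairs that 357 reactions of the class form, a barrier's move has a median size of 4.7 kcal/mol, a gap's move one of 0.7 kcal/mol, and eight of ten gaps move by no more than 1.5 kcal/mol; 338 of the pairs have a gap that is called at B3LYP-D3(BJ)/def2-SVP: at ωB97M-V/def2-TZVP the order is kept in 306 of these, turned round in 4 and too close to call in 28; this pair is among those counted. If a further pair of this class is in question, the gap at B3LYP-D3(BJ)/def2-SVP stands for the gap at ωB97M-V/def2-TZVP, give or take 1.5 kcal/mol in eight cases of ten; against a gap's 0.7 kcal/mol, a barrier's own median move is 4.7 kcal/mol: twice as much or more; how true either level is lies outside these numbers. This pair's own move of the gap, 0.6 kcal/mol, lies within the 1.5 kcal/mol of eight in ten; the order of the two is called at B3LYP-D3(BJ)/def2-SVP and too close to call at ωB97M-V/def2-TZVP.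

How often such an estimate holds was counted on some computed cases of the class; for further cases it may hold less often.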